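Student: Which bonds change in this step, and what sits at the atoms that react?

Tutor: Let us read the groups at the reacting atoms off the drawing: `[BH3-:4][NH3+:3].Brc1ccc([C:8](C2CC2)=[O:1])cc1>>[BH2:4][NH2:3].Brc1ccc([C@@H:8](C2CC2)[OH:1])cc1`. The carbonyl carbon C8 bears a cyclopropyl group and a para-bromophenyl group, and its double bond goes to O1. The step drawn here, read from left to right, is a transfer of two hydrogens from an amine borane to a carbonyl group. In the amine borane `[BH3-:4][NH3+:3]`, B4 holds three hydrogens, H4 among them, and N3 holds three, H3 among them. B4 carries a formal minus charge and N3 a formal plus charge. The partner is the ketone `[O:1]=[C:8](c1ccc(Br)cc1)C1CC1`. H4 passes from B4 to C8: the B4-H4 bond breaks and the H4-C8 bond forms. H3 passes from N3 to O1: the H3-N3 bond breaks and the H3-O1 bond forms. C8-O1 drops to a single bond. On the right stands the neutral `[BH2:4][NH2:3]`, with two hydrogens on B4 and two on N3. Beside it stands the alcohol `[OH:1][C@@H:8](c1ccc(Br)cc1)C1CC1`, drawn with one configuration at C8, which now bears the former H4, while O1 bears the former H3.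

As its zero a barrier has the separated molecules; the geometries are those optimised in the gas phase, and a solvent model enters by single-point energies on them; one level serves throughout, B3LYP-D3(BJ)/def2-SVP, and the energies are electronic. This step has a barrier of 12.9 kcal/mol in a conductor-like polarizable continuum model of acetonitrile and one of 14.3 kcal/mol in the SMD (solvation model based on density) continuum model of acetonitrile, and the shift is +1.4 kcal/mol. Among the steps counted for the class, 292 in all, eight of ten shifts lie from +1.1 kcal/mol to +1.6 kcal/mol, around a median of +1.4 kcal/mol; this step, itself counted, lies within that span. Should a further step of the class come up, its barrier in the conductor-like model of acetonitrile plus 1.4 kcal/mol stands for the one in the SMD model of acetonitrile, the margin being 0.3 kcal/mol, the span's greatest distance from the median; the margin tells how well the one model's barrier can stand in for the other's, nothing on either model's accuracy. Put to this step, the rule gives 12.9 kcal/mol plus 1.4 kcal/mol, or 14.3 kcal/mol: to the tenth the barrier computed in the SMD model of acetonitrile; had nothing been added, 1.4 kcal/mol would lie between the two.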